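On seeing `COC(=O)O[C:3]1=[C:9](OC)[CH2:6][C:4](=O)[O:2][CH2:7]1>>COC(=O)O[C:3]([C:9](OC)=[CH2:6])=[CH2:7].O=[C:4]=[O:2]`, the forecaster thought at once of a ring falling apart in a single act. As drawn, from left to right, this step is a retro-hetero-Diels-Alder loss of carbon dioxide from a 3,6-dihydro-2-pyranone to a diene.

What can be read off the drawing before anything is computed? The ring has six atoms, O2, C4, C6, C9, C3 and C7, with a double bond between C3 and C9. C4 carries the carbonyl oxygen. C9 bears a methoxy group, and C3 bears the oxygen of a methyl carbonate group. Two bonds break, C6-C4 and C7-O2. C6-C9 rises to a double bond, and so does C3-C7. O2-C4 rises to a double bond in the carbon dioxide that leaves, and C9-C3 drops to a single bond.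

That much is drawing. What would the step cost? The forecaster reasoned that the price would lie in stretching a carbon-carbon bond and a carbon-oxygen bond at once. It reasoned that little stabilisation would arrive until both bonds had stretched substantially. It thought the methoxy group on C9 and the carbonate oxygen on C3 would help the emerging diene and leave that intrinsic cost in place. It assumed that the released carbon dioxide would be a very stable fragment and would leave that cost in place as well. The forecaster concluded that the step would be difficult.

How would the two breaking bonds share the work? They should stretch unequally. The forecaster judged C7-O2 to be the weaker and more polar bond, so it expected C7-O2 to stretch further than C6-C4. C6-C4 should lag at the transition state. And where on the path would that state lie? The forecaster pictured both bonds as neither broken nor intact at that point. The transition state should therefore sit at a central position along the path.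

Each of these claims needs a number of its own. The test begins with the carbon-carbon bond. The calculation starts from a C6-C4 distance of 1.52 Å at the reactant end of the path and arrives at a C6-C4 distance of 1.69 Å at the transition state. The forecast of 2.02 Å for C6-C4 was 0.33 Å too long.

What about the carbon-oxygen bond? The optimised structures have a C7-O2 distance of 1.42 Å at the reactant end of the path and then a C7-O2 distance of 2.17 Å at the transition state. The forecast of 2.15 Å for C7-O2 was 0.02 Å too short, which counts as a hit.

What motion carries the ring over the saddle point? The optimised structure has a single imaginary frequency of 395i cm-1. Of the stretching of the two breaking bonds in the imaginary mode, C7-O2 makes up 71%.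

A distance leaves one thing open: how much bonding remains. The bond orders are of Wiberg's kind, in the IAO basis and the charges are IAO charges, at B3LYP-D3(BJ)/def2-SVP. The saddle point carries a bond order of 0.72 for C6-C4 at the transition state and a bond order of 0.29 for C7-O2. What of the bonds that change order while the ring opens? The two double bonds of the diene show a bond order of 1.17 for C6-C9 and a bond order of 1.50 for C3-C7. Next come a bond order of 1.47 for O2-C4 and a bond order of 1.27 for C9-C3.

How far has each breaking bond travelled? C6-C4 stands at 25% of its change in bond order, and C7-O2 stands at 69% of its change in bond order. On average the two breaking bonds stand at 47% of their change in bond order. The blind forecast that the transition state would be central holds: this is a central transition state.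

Energy comes next, beginning with the two ends of the path. Unless something else is named, an energy here is an electronic energy at ωB97X-D/def2-TZVP on geometries from B3LYP-D3(BJ)/def2-SVP in the gas phase, and a barrier is counted from the minimum at the reactant end of the path. For the overall step the calculation gives a reaction energy of -7.4 kcal/mol in electronic energy between the minima at the two ends of the path at ωB97X-D/def2-TZVP//B3LYP-D3(BJ)/def2-SVP in the gas phase. What remains is the height of the pass. The climb comes out as a barrier of 35.7 kcal/mol in electronic energy above the minimum at the reactant end of the path at ωB97X-D/def2-TZVP//B3LYP-D3(BJ)/def2-SVP in the gas phase. The blind forecast of 42.0 kcal/mol for the barrier in electronic energy above the minimum at the reactant end of the path at ωB97X-D/def2-TZVP//B3LYP-D3(BJ)/def2-SVP in the gas phase was 6.3 kcal/mol too high.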